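Here is the step on the board, `CCc1cc(C)[c:9]([N:8]=[N+:3]=[N-:7])[n:1]c1>>CCc1cc(C)[c:9]2[n:1](c1)[n:7][n:3][n:8]2`, and the one bond we have to make is N1-N7; we find none drawn as broken. As drawn, from left to right, this step is an azide-tetrazole ring closure.

Let us read the left side first. C9 stands in the ring beside the ring nitrogen N1, and it carries the chain N8, N3, N7, with N7 at the open end. N7 bonds to N1, so a new ring closes through C9, N1, N7, N3 and N8. The right side shows a five-membered ring fused to a six-membered ring. The ethyl and methyl groups stand on the carbon ring positions on both sides.

The saddle point between these two structures and the minima on both sides are optimised at B3LYP-D3(BJ)/def2-SVP, and each of the other levels is a single point on those geometries. We have three questions open. What does each other level do to the barrier of this one saddle point? How high is that barrier, level by level? And what reaction energy comes with each level?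

The setting, unless another is named: electronic energy, B3LYP-D3(BJ)/def2-SVP, the gas phase, with a barrier measured from the reactant at its lowest located minimum. We take the shifts first. We keep the functional of the optimisation and change the basis set: set against B3LYP-D3(BJ)/def2-SVP, B3LYP-D3(BJ)/6-31G(d)//B3LYP-D3(BJ)/def2-SVP lowers the barrier, counted from the reactant at its lowest located minimum, by 2.6 kcal/mol; both barriers are in electronic energy in the gas phase. Now we bring in a second functional and take three basis sets in turn. With the first of them, set against B3LYP-D3(BJ)/def2-SVP, M06-2X/6-311+G(d,p)//B3LYP-D3(BJ)/def2-SVP raises the barrier, counted from the reactant at its lowest located minimum, by 2.1 kcal/mol; both barriers are in electronic energy in the gas phase. With the second, set against B3LYP-D3(BJ)/def2-SVP, M06-2X/6-31G(d)//B3LYP-D3(BJ)/def2-SVP moves the barrier, counted from the reactant at its lowest located minimum, by 0.9 kcal/mol: the two values count as about the same; both barriers are in electronic energy in the gas phase. With the third, set against B3LYP-D3(BJ)/def2-SVP, M06-2X/def2-TZVP//B3LYP-D3(BJ)/def2-SVP raises the barrier, counted from the reactant at its lowest located minimum, by 3.2 kcal/mol; both barriers are in electronic energy in the gas phase. A third functional comes at the end of the round: set against B3LYP-D3(BJ)/def2-SVP, ωB97M-V/def2-TZVP//B3LYP-D3(BJ)/def2-SVP moves the barrier, counted from the reactant at its lowest located minimum, by 0.3 kcal/mol: the two values count as about the same; both barriers are in electronic energy in the gas phase.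

Now the barriers themselves, in the same order of levels. For this saddle point, on the geometries optimised at B3LYP-D3(BJ)/def2-SVP, the saddle point's and those of the minima on both sides, the barrier in electronic energy above the reactant at its lowest located minimum in the gas phase comes to 19.6 kcal/mol at B3LYP-D3(BJ)/def2-SVP, 17.0 kcal/mol at B3LYP-D3(BJ)/6-31G(d), 21.7 kcal/mol at M06-2X/6-311+G(d,p), 20.5 kcal/mol at M06-2X/6-31G(d), 22.8 kcal/mol at M06-2X/def2-TZVP and 19.3 kcal/mol at ωB97M-V/def2-TZVP.

That leaves the energy between the two minima. For `CCc1cnc(N=[N+]=[N-])c(C)c1` going to `CCc1cc(C)c2nnnn2c1`, the calculation gives a -0.3 kcal/mol reaction energy at B3LYP-D3(BJ)/def2-SVP in the gas phase, in electronic energy, between the reactant and the product, each at its lowest located minimum. With the change of basis set, the same pair of structures has a -3.7 kcal/mol reaction energy at B3LYP-D3(BJ)/6-31G(d)//B3LYP-D3(BJ)/def2-SVP in the gas phase, in electronic energy, between the reactant and the product, each at its lowest located minimum. The second functional brings a -4.4 kcal/mol reaction energy at M06-2X/6-311+G(d,p)//B3LYP-D3(BJ)/def2-SVP in the gas phase, in electronic energy, between the reactant and the product, each at its lowest located minimum with its first basis set and a -6.6 kcal/mol reaction energy at M06-2X/6-31G(d)//B3LYP-D3(BJ)/def2-SVP in the gas phase, in electronic energy, between the reactant and the product, each at its lowest located minimum with its second. Its third basis set comes with a -4.0 kcal/mol reaction energy at M06-2X/def2-TZVP//B3LYP-D3(BJ)/def2-SVP in the gas phase, in electronic energy, between the reactant and the product, each at its lowest located minimum. For the third functional we write down a -6.5 kcal/mol reaction energy at ωB97M-V/def2-TZVP//B3LYP-D3(BJ)/def2-SVP in the gas phase, in electronic energy, between the reactant and the product, each at its lowest located minimum.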